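One bond has to be made and one broken in `C/N=[C:1](\C)[C:7](C)(C)[C-:6]=[NH2+:4]>>C/N=[C:1](\C)[C:6]([NH2:4])=[C:7](C)C`: C6-C1 forms and C1-C7 breaks. Sorted by what happens to the bonds, this step stands with steps that start from one molecule, from a public data set, recomputed alike, in which likewise a carbon-carbon bond forms, a carbon-carbon bond breaks, a carbon-carbon single bond becomes a double bond and a carbon-nitrogen double bond becomes a single bond. Of a structure only the changing bonds, and which of them have an atom in common, decide on membership; 10 non-hydrogen atoms is the largest member's size.

The reactant is an open-chain molecule with a pair of formal charges on neighbouring atoms. C1 is an imine carbon: it carries a methyl group, a double bond to a nitrogen with its own methyl group, and C7. C7 is a quaternary carbon with two methyl groups, and its fourth bond goes to C6. C6 is drawn with a formal minus charge and no hydrogen, double-bonded to N4, which carries two hydrogens and a formal plus charge. At the saddle point C1, C6 and C7 form a ring of three atoms, and N4 lies outside it. C6-N4 drops to a single bond and C6-C7 rises to a double bond. The product is a neutral molecule with both charges gone: N4 is now an amino nitrogen on C6, C6 bears C1 in place of its formal charge, and C7 bears two methyl groups and the new double bond.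

Counted from the minimum at the reactant end of the path: electronic energies, gas phase, geometries from B3LYP-D3(BJ)/def2-SVP throughout. This step's barrier is 26.0 kcal/mol at B3LYP/def2-SVP and 26.6 kcal/mol at B3LYP-D3(BJ)/def2-SVP: it moves by +0.6 kcal/mol. Among the 137 steps of its class computed alike the median move is +0.2 kcal/mol; between -0.4 kcal/mol and +0.6 kcal/mol lie eight of ten: this step lies at the upper edge of that span. In the median the class hardly moves, by +0.2 kcal/mol: what matters is the allowance; the barrier at B3LYP-D3(BJ)/def2-SVP of a next step computed alike is estimated by its barrier at B3LYP/def2-SVP with the class's median added, give or take 0.6 kcal/mol: eight of ten or more of the counted steps lay inside. This step's own barriers, 26.0 kcal/mol at B3LYP/def2-SVP and 26.6 kcal/mol at B3LYP-D3(BJ)/def2-SVP, differ by 0.6 kcal/mol; once the median is added the distance is 0.4 kcal/mol (the sum: 26.2 kcal/mol): within the allowance. This step belongs to the 137 steps counted.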